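Notes for later. What the forecaster could see: the structures, the bonds that change, the level, the medium and what was asked. What it could not see: any number of the calculation.

The reaction as drawn is `C1CC1[N+:5](=[CH2:6])[O-:3].C/[CH:7]=[CH:9]/C(F)(F)F>>C[C@H:7]1[O:3][N:5](C2CC2)[CH2:6][C@@H:9]1C(F)(F)F`. As drawn, from left to right, this step is a 1,3-dipolar cycloaddition of a nitrone to an alkene. Partner A is `[CH2:6]=[N+:5]([O-:3])C1CC1`, which bears O3, N5 and C6, and partner B is `C/[CH:7]=[CH:9]/C(F)(F)F`, which bears C7 and C9.

Reading the drawing first. Partner A has a cyclopropyl group on N5, which carries the formal positive charge. O3 carries the formal negative charge, and C6 is a bare methylene end. Partner B has its double bond between C7 and C9, with a methyl group on C7 and the trifluoromethyl group on C9. Two bonds form, C6-C9 and O3-C7. The double bonds C6-N5 and C9-C7 each drop to a single bond. The product has a five-membered ring running through O3, N5, C6, C9 and C7.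

Now the forecast. The forecaster reasoned that the trifluoromethyl group would make partner B electron-poor and that partner A would be a small, fairly reactive dipole. It expected a barrier from the weakly bound complex of the kind it assigned to electron-poor alkenes meeting simple nitrones. The forecaster argued that C6-C9 would end up the stronger bond and would be somewhat advanced at the saddle point. It expected the more polar O3-C7 to trail, and it guessed a longer distance for that bond. The forecaster concluded that the transition state would be central, since both forming bonds would still be stretched and the alkene would be only partly pyramidalized.

On to the calculation, geometry first. The optimised saddle point has C6-C9 at 2.15 Å at the transition state. The forecast of 2.20 Å for C6-C9 came out 0.05 Å too long, which counts as a hit. At the oxygen end the same structure has O3-C7 at 2.07 Å. The forecast of 2.32 Å for O3-C7 came out 0.25 Å too long. The finished ring has C6-C9 at 1.55 Å at the product end of the path and O3-C7 at 1.44 Å.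

Bond orders next, and a note on what they mean: charges are IAO charges and bond orders are Wiberg bond orders in the IAO basis, at B3LYP-D3(BJ)/def2-SVP. The saddle point carries a C6-C9 bond order of 0.40 at the transition state and an O3-C7 bond order of 0.37. The old bonds in that structure show a C6-N5 bond order of 1.37, a C9-C7 bond order of 1.44 and an N5-O3 bond order of 1.21. How far have the new bonds come? C6-C9 stands at 41% of its change in bond order, and O3-C7 stands at 39% of its change in bond order. The two forming bonds have made 40% of their change in bond order on average. The pair also comes with a synchronicity of 0.98 at the transition state. The blind forecast that the transition state would be central does not hold: the saddle point is early. The path runs in one stage.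

Energies last, and the convention for them: unless something else is named, barriers are counted from the complex of the two partners and given in electronic energy, in the gas phase, at ωB97M-V/def2-TZVP//B3LYP-D3(BJ)/def2-SVP. What does it cost to bend the two partners into the saddle-point geometry? The electronic distortion energy of partner A at B3LYP-D3(BJ)/def2-SVP in the gas phase, 13.7 kcal/mol, is larger than that of partner B, 11.6 kcal/mol. Beside these stands an electronic interaction energy of -21.6 kcal/mol between the two distorted partners at the transition state at B3LYP-D3(BJ)/def2-SVP in the gas phase. The step as a whole comes with a reaction energy that comes to -25.7 kcal/mol between the minima at the two ends of the path, in electronic energy at ωB97M-V/def2-TZVP//B3LYP-D3(BJ)/def2-SVP in the gas phase. For the climb to the saddle point, with the saddle point and the minima on both sides kept as optimised at B3LYP-D3(BJ)/def2-SVP, the barrier in electronic energy above the complex of the two partners in the gas phase comes to 13.6 kcal/mol at B3LYP-D3(BJ)/def2-SVP, 16.1 kcal/mol at M06-2X/6-311+G(d,p), 17.4 kcal/mol at M06-2X/def2-TZVP, 18.1 kcal/mol at ωB97X-D/def2-TZVP and 16.5 kcal/mol at ωB97M-V/def2-TZVP. The blind forecast of 16.0 kcal/mol for the barrier in electronic energy above the complex of the two partners at ωB97M-V/def2-TZVP//B3LYP-D3(BJ)/def2-SVP in the gas phase came out 0.5 kcal/mol too low, which counts as a hit.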